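On the left of `O=c1o[cH:4][cH:5][cH:7][cH:2]1.C[Se][CH:8]=[CH2:9]>>C[Se][C@H:8]1[C@@H:2]2C(=O)O[C@@H:4]([CH:5]=[CH:7]2)[CH2:9]1`, C2 stands next to a carbonyl carbon, C4 stands next to the ring oxygen, C8 carries a selenium atom that bears a methyl group, and C9 is a methylene end. The step drawn here, read from left to right, is a Diels-Alder reaction of a 2-pyrone with an alkene. The pyrone is a six-membered ring of five carbons and one oxygen, with an exocyclic carbonyl oxygen on the carbon beside the ring oxygen. Its partner is a two-carbon alkene with the methylselanyl group as its one substituent. On the right stands a single bicyclic lactone, in which three two-atom bridges join two bridgehead carbons. C2 and C4 are those bridgeheads. The bridges are the ester unit of carbonyl carbon and ring oxygen, the pair C5 and C7, and the pair C8 and C9. New on the product side are C2-C8, which joins the selenium-bearing carbon to the carbon beside the carbonyl, and C4-C9, which joins the methylene end to the carbon beside the ring oxygen. No bond of the reactants is gone on the product side. C2-C7 drops to a single bond, C5-C4 drops to a single bond, C8-C9 drops to a single bond, and C7-C5 rises to a double bond. A reaction energy is the difference between the separate, relaxed molecules of the two sides; the two levels differ in how the energy is computed, not in the structures: the geometries are those of B3LYP-D3(BJ)/def2-SVP; electronic energies in the gas phase are used throughout. For this step the calculation gives a reaction energy of -16.4 kcal/mol at B3LYP/def2-SVP and of -25.4 kcal/mol at B3LYP-D3(BJ)/def2-SVP: the reaction energy shifts by -9.0 kcal/mol. In this class, with 317 steps counted, the shift has its median at -10.4 kcal/mol; -12.2 kcal/mol to -8.8 kcal/mol holds eight of ten; this step, one of those counted, lies inside that span. With a further step of this class in hand, the class's rule gives that step's reaction energy at B3LYP-D3(BJ)/def2-SVP as the one at B3LYP/def2-SVP less 10.4 kcal/mol; 1.8 kcal/mol is the margin, that span's farthest reach from its median; the margin tells how well the one level can stand in for the other in this class, not how accurate either is. On this step: -16.4 kcal/mol less 10.4 kcal/mol gives -26.8 kcal/mol, where B3LYP-D3(BJ)/def2-SVP gives -25.4 kcal/mol, a gap of 1.4 kcal/mol, inside the margin.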